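The bonds that have to be made and broken in `[H]/[N:8]=[C:3](\OC)[CH2:4][CH:6](C)[CH3:9]>>C[CH:6]=[CH2:9].CO[C:3]([NH2:8])=[CH2:4]` are these: N8-H9 forms, and C9-H9 and C6-C4 break. The steps of its class are taken from two public data sets and computed anew: those in which the same pattern of bonds between the same elements forms, breaks and changes in order. The reactant is one open-chain molecule, an imidate with a branched carbon chain, and every atom that takes part lies along that chain. C3 is the imidate carbon: it carries a double bond to N8, a methoxy group through its oxygen, and the methylene carbon C4. N8 bears one hydrogen, and this hydrogen stays on N8 through the step. C4 joins C3 to the methine carbon C6. C6 bears one hydrogen and two methyl groups; one of these is the reacting carbon C9, and the other takes no part. H9 is one of the three hydrogens on C9. At the saddle point the reacting atoms form a ring of six atoms: N8, C3, C4, C6, C9 and H9. The step has no second reactant, and two molecules leave it. The chain is cut at C6-C4, and H9 passes from C9 to N8. One product is propene: C6-C9 rises to a double bond, C6 keeps its hydrogen and its spare methyl group, and C9 is now a methylene end. The other product is an alkene with both heteroatom groups on one carbon: C4-C3 rises to a double bond, C3-N8 drops to a single bond, C3 bears the methoxy group and N8 as an amino group with two hydrogens, and C4 is a methylene end. Both barriers are electronic energies in the gas phase, counted from the minimum at the reactant end of the path, on geometries from B3LYP-D3(BJ)/def2-SVP. The barrier of this step: 51.5 kcal/mol at B3LYP/def2-SVP; 50.5 kcal/mol at B3LYP-D3(BJ)/def2-SVP; the move, -1.0 kcal/mol. Its class, 41 steps computed alike, has a median of -0.8 kcal/mol for that change, with eight of ten from -1.3 kcal/mol to -0.3 kcal/mol: this step lies inside that span. The barrier at B3LYP/def2-SVP with the class's median added came within 0.5 kcal/mol of the barrier at B3LYP-D3(BJ)/def2-SVP in eight of ten or more of these steps: allow for as much on a next step of the class. For this step the sum is 50.7 kcal/mol and the barrier at B3LYP-D3(BJ)/def2-SVP 50.5 kcal/mol: 0.2 kcal/mol apart, within the allowance; without the median added the miss is 1.0 kcal/mol; this step is itself among the 41 steps counted.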